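The step starts at the reactant end of the path with the two molecules on the left of this scheme: `CC/[CH:5]=[N+:6](/C)[CH2-:2].C1CC1[C:1]#[CH:3]>>CC[C@@H:5]1[N:6](C)[CH2:2][CH:3]=[C:1]1C1CC1`. The step drawn here, read from left to right, is a 1,3-dipolar cycloaddition of an azomethine ylide to an alkyne. In the azomethine ylide, a chain of three atoms runs from C5 through N6 to C2. C5 carries an ethyl group and one hydrogen and is joined to N6 by a double bond; N6 carries a methyl group and a positive formal charge; C2 is a methylene end with a negative formal charge. The alkyne is terminal: C1 and C3 share a triple bond, C1 carries a cyclopropyl group and C3 carries a hydrogen.

The drawn product shows which bonds must change. Two bonds form, C5-C1 and C2-C3, and they join the two ends of the chain to the two alkyne carbons. The new ring holds five atoms: C5, N6, C2, C3 and C1. C5-N6 drops to a single bond, and N6 is neutral in the product, with three single bonds. C1-C3 is a double bond in the product. The cyclopropyl group stays on C1, now a ring carbon, and the ethyl group stays on C5.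

For the path, energies are given in electronic energy at B3LYP-D3(BJ)/def2-SVP in the gas phase and a barrier is counted from the complex of the two partners, unless something else is named. Throughout, bond orders are Wiberg bond orders in the IAO basis and charges are IAO charges. The two distances to follow are C5-C1 and C2-C3. 1% into the stretch of the path in which the bonds change, the electronic energy at B3LYP-D3(BJ)/def2-SVP in the gas phase stands at 2.4 kcal/mol above the complex of the two partners; C5-C1 is 2.78 Å long (bond order 0.07), C2-C3 is 2.81 Å long (0.07).

Where does the transition state lie? The transition state lies at 26% of the stretch of the path in which the bonds change. How high is that saddle point? It carries a barrier of 4.8 kcal/mol above the complex of the two partners, in electronic energy at B3LYP-D3(BJ)/def2-SVP in the gas phase. On the same geometry, the calculation gives a barrier of 6.1 kcal/mol above the complex of the two partners, in electronic energy at ωB97M-V/def2-TZVP//B3LYP-D3(BJ)/def2-SVP in the gas phase.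

How far have the two forming bonds come at the transition state? At the transition state the two forming bonds stand, on average, at 19% of their change in bond order; under 40% counts as early and over 60% as late, so it is early; the per cent of the stretch measures something else, the place on the way. Which of the two has come further there? At the transition state, C2-C3 and C5-C1 are about equally far along. Do C5-C1 and C2-C3 change together or one after the other? Along the path C2-C3 and C5-C1 change together. At which point of the path does each of them reach the middle of its change? C5-C1 is half changed at 51% of the stretch of the path in which the bonds change, and C2-C3 is half changed at 48% of that stretch.

The atoms to look at next are C5 and C1, then C2 and C3. 76% into the stretch of the path in which the bonds change, the electronic energy at B3LYP-D3(BJ)/def2-SVP in the gas phase stands at 33.7 kcal/mol below the complex of the two partners; C5-C1 is 1.89 Å long (bond order 0.79), C2-C3 is 1.85 Å long (0.85). At 76% of that stretch the path is not yet at its end: the energy there lies 44.4 kcal/mol above the minimum at the product end of the path. The whole step has a reaction energy of -78.1 kcal/mol between the minima at the two ends of the path, in electronic energy at B3LYP-D3(BJ)/def2-SVP in the gas phase.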